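The question: what barrier does the step `C[C:7]1([N+:1]#[C-:9])CO1>>C[C:7]1([C:9]#[N:1])CO1` have in two kinds of calculation, and what does that say for a next step of its class? A class here gathers steps in which the same bonds change; in this step a carbon-carbon bond forms and a carbon-nitrogen bond breaks; its fellow members are steps that start from one molecule, from a public data set, recomputed here. In the steps of one class the same bonds change and the same ones share an atom; the members have at most 10 non-hydrogen atoms.

C7, the reacting carbon, is a ring atom of an epoxide: the three-membered ring holds C7, a methylene carbon and the oxygen. Beyond these two ring neighbours C7 bears a methyl group and the isocyano group, so it has four non-hydrogen neighbours and carries no hydrogen. The isocyano group is attached through N1, and N1 is joined to the terminal atom C9 by a triple bond. As drawn, N1 carries a formal positive charge and C9 a formal negative charge, and C9 bears nothing besides N1. The reactant is a single molecule and the product is an isomer of it. The C7-N1 bond breaks and the C7-C9 bond forms, so the group on C7 changes its point of attachment from one of its ends to the other. The formal charges are gone from the product, and C7 now bears a cyano group, with C9 as its attached atom and N1 as its terminal atom.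

Counted from the minimum at the reactant end of the path: electronic energies, gas phase, geometries from B3LYP-D3(BJ)/def2-SVP throughout. Between M06-2X/def2-TZVP and ωB97M-V/def2-TZVP this step's barrier moves by -1.0 kcal/mol: from 38.8 kcal/mol to 37.8 kcal/mol. The 155 steps of its class computed alike show -0.4 kcal/mol in the median for that change, eight of ten between -1.3 kcal/mol and +1.2 kcal/mol: this step lies inside that span. The class's median move is small, -0.4 kcal/mol, so it is the allowance that counts; take the barrier at M06-2X/def2-TZVP of a next step computed alike and add the median of its class; the barrier at ωB97M-V/def2-TZVP should lie within 1.6 kcal/mol of that: of the steps counted, eight of ten or more bear that out. With nothing added this step's barriers at M06-2X/def2-TZVP and at ωB97M-V/def2-TZVP lie 1.0 kcal/mol apart; once the median is added the distance is 0.6 kcal/mol (the sum: 38.4 kcal/mol): within the allowance. This step is one of the 155 steps counted.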